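I start with what the forecaster could see. It had the two drawn molecules, the list of bonds that change, the level and the medium. It had no energy, no length, no bond order. I name the players: partner A is `C=C[CH:4]=[C:8]=O`, which bears C4 and C8, and partner B is `C[C:3]1=[CH:1]C1`, which bears C1 and C3. The whole change reads `C=C[CH:4]=[C:8]=O.C[C:3]1=[CH:1]C1>>C=C[C@H:4]1[C:8](=O)[C@H:1]2C[C@@:3]12C`. C4-C3 forms and C8-C1 forms, so a four-membered ring closes onto the three-membered one. The product is `C=C[C@H:4]1[C:8](=O)[C@H:1]2C[C@:3]21C`. The methyl group stands on C3. C1 carries a hydrogen. The vinyl group stands on C4. C8 carries the oxygen.

Now I retell the forecast. The forecaster reasoned that the addition would run in a single step with its two new bonds unequal. It expected the bond at the central carbon of partner A to be the more advanced one. The forecaster pictured C1 as the attacking end. It reasoned that C3 could carry positive character with the help of its methyl group. The vinyl group was thought to spread the negative character on partner A. The forecaster argued that partner B is a very reactive ring and would pay little for bending its ring carbons. On the energy, it expected a low barrier for this kind of addition. The forecaster assumed a strongly exothermic step, so it expected the transition state to come early. For the geometry it guessed C8-C1 to be the shorter contact, and it guessed that C4-C3 would close only beyond the saddle point.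

I go to the calculation, geometry at the head. I take C8-C1 and look at the saddle point. The optimised structure has a C8-C1 distance of 1.85 Å at the transition state. On that contact, the forecast of 2.15 Å for C8-C1 came out 0.30 Å too long. Next I take the other new bond. Here I find a C4-C3 distance of 2.92 Å. The forecast of 2.75 Å for C4-C3 came out 0.17 Å too short.

How far have the bonds come? I need a convention for that: the charges are IAO charges and the bond orders are of Wiberg's kind, in the IAO basis, at B3LYP-D3(BJ)/def2-SVP. In these terms, C8-C1 has covered 47% of the way to its product bond order at the transition state. For its partner, C4-C3 has covered 10% of the way to its product bond order. As a mean, the two forming bonds have made 28% of their change in bond order on average. As for the place of the saddle point on the path, the blind forecast that the transition state would be early holds: this is an early transition state.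

Where does the charge go? In the computed structure partner A has taken up 0.27 e of charge at the transition state.

Now the energies. I fix the convention once: the level is ωB97M-V/def2-TZVP//B3LYP-D3(BJ)/def2-SVP in the gas phase and the energies are given in electronic energy, unless something else is named; a barrier is counted from the separated molecules. I ask what the climb is made of. The split says that the 20.9 kcal/mol of electronic energy to distort partner A, the 7.2 kcal/mol of electronic energy to distort partner B and the electronic interaction energy of -20.5 kcal/mol between them add up to the barrier of 7.6 kcal/mol in electronic energy above the separated molecules at B3LYP-D3(BJ)/def2-SVP in the gas phase. The end of the path comes next. The step has a reaction energy of -50.0 kcal/mol in electronic energy between the separate, relaxed molecules of the two sides at ωB97M-V/def2-TZVP//B3LYP-D3(BJ)/def2-SVP in the gas phase. Then the climb itself. The calculation gives a 13.6 kcal/mol barrier in electronic energy above the separated molecules at ωB97M-V/def2-TZVP//B3LYP-D3(BJ)/def2-SVP in the gas phase. Regarding this height, the blind forecast of 11.0 kcal/mol for the barrier in electronic energy above the separated molecules at ωB97M-V/def2-TZVP//B3LYP-D3(BJ)/def2-SVP in the gas phase came out 2.6 kcal/mol too low.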